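Which bonds change in `CCC(=O)/[CH:3]=[CH:8]/[CH2:2][SiH:7](C)C>>CCC(=O)[C@@H:3]([CH:8]=[CH2:2])[SiH:7](C)C`, and how high is the barrier of this step?

The bond that forms is Si7-C3, and the bond that breaks is Si7-C2. The step drawn here, read from left to right, is a 1,3-silyl shift of an allylsilane.

Take the reactant along its chain. An ethyl group and a carbonyl oxygen sit on a ketone carbon, and that carbon is attached to C3. C3 carries one hydrogen and is joined by a double bond to C8, which also carries one hydrogen. The carbonyl carbon and C2 stand trans across that double bond. C2 is a methylene carbon, joined by single bonds to C8 and to Si7. Si7 carries one hydrogen and two methyl groups, and its bond to C2 is the one that is lost.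

Now the product, which has the same atoms in one molecule. Si7 stands on C3 through the new Si7-C3 bond. C2-C8 rises to a double bond. C8-C3 drops to a single bond. C8 and C2 now make up a vinyl group on C3, and C2 is a methylene end with no bond to silicon. C3 bears four different groups: its hydrogen, the carbonyl carbon, Si7 and C8. It is a stereocentre, and the product is drawn as one enantiomer. Si7 keeps its hydrogen and its two methyl groups, and the ethyl ketone part is untouched.

Counted from the reactant at its lowest located minimum: electronic energies, gas phase, geometries from B3LYP-D3(BJ)/def2-SVP throughout. -1.0 kcal/mol: by so much this step's barrier moves from B3LYP-D3(BJ)/def2-SVP, 43.0 kcal/mol, to B3LYP-D3(BJ)/def2-TZVP, 42.0 kcal/mol. That move has a median of -1.3 kcal/mol in its class (138 steps computed alike) and runs from -1.6 kcal/mol to -0.9 kcal/mol in eight of ten: this step lies inside that span. In eight of ten or more of these steps the class's median, added to the barrier at B3LYP-D3(BJ)/def2-SVP, gave the barrier at B3LYP-D3(BJ)/def2-TZVP to within 0.4 kcal/mol: on a next step of the class computed alike allow for that much. For this step too the sum came within the allowance: 41.7 kcal/mol, 0.3 kcal/mol from its barrier at B3LYP-D3(BJ)/def2-TZVP; taken as it is, the barrier at B3LYP-D3(BJ)/def2-SVP misses that at B3LYP-D3(BJ)/def2-TZVP by 1.0 kcal/mol; this step is one of the 138 steps counted.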